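`CC(=O)O[c:4]1[cH:5][cH:12][c:2]([O:8][CH2:10][CH:3]=[CH2:1])[cH:7][cH:11]1`

Which bonds change when the allyl group of this aryl ether passes from the ether oxygen to the ring, and what does that step cost?

C12-C1 has to form and O8-C10 has to break in this reaction: `CC(=O)O[c:4]1[cH:5][cH:12][c:2]([O:8][CH2:10][CH:3]=[CH2:1])[cH:7][cH:11]1>>CC(=O)O[C:4]1=[CH:5][C@H:12]([CH2:1][CH:3]=[CH2:10])[C:2](=[O:8])[CH:7]=[CH:11]1`. The step drawn here, read from left to right, is a Claisen-type [3,3]-sigmatropic rearrangement of an allyl vinyl or allyl aryl ether, sulfide or amine.

Let us take the reactant slowly. `[CH2:1]=[CH:3][CH2:10][O:8][c:2]1[cH:12][cH:5][c:4](OC(C)=O)[cH:11][cH:7]1` is a benzene ring with two substituents para to each other: C2 bears the ether oxygen O8, and C4 bears the oxygen of an acetate group. From O8 the allyl chain runs through the methylene C10 to the methine C3 and ends at the terminal methylene C1, with a double bond between C3 and C1. C12 and C7 are the two ring carbons beside C2, and each carries a hydrogen. C5 lies between C12 and C4, and C11 lies between C7 and C4.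

The new bond C12-C1 joins a ring carbon to the terminal carbon of the chain, and O8-C10 is lost at the other end of that chain. Within the chain, C10-C3 rises to a double bond and C3-C1 drops to a single bond. C2-O8 rises to a double bond. In the ring, C12-C2, C12-C5, C2-C7 and C4-C11 each drop to a single bond, while C5-C4 and C11-C7 each rise to a double bond. At the saddle point, the ring of six reacting atoms, C12, C2, O8, C10, C3 and C1, has the shape of a chair.

The product, `[CH2:10]=[CH:3][CH2:1][C@H:12]1[CH:5]=[C:4](OC(C)=O)[CH:11]=[CH:7][C:2]1=[O:8]`, is a ketone at C2. Its new stereocentre C12 bears one hydrogen and the allyl chain, now attached through C1 and ending in the methylene C10. The acetate group stays on C4.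

On geometries from B3LYP-D3(BJ)/def2-SVP throughout: electronic energies in the gas phase, with barriers from the reactant at its lowest located minimum. This step's barrier is 40.1 kcal/mol at M06-2X/def2-TZVP and 38.7 kcal/mol at ωB97M-V/def2-TZVP: it moves by -1.4 kcal/mol. That move has a median of -1.1 kcal/mol in its class (2,091 steps computed alike) and runs from -1.6 kcal/mol to -0.2 kcal/mol in eight of ten: this step lies inside that span. Add the class's median to a barrier at M06-2X/def2-TZVP: in eight of ten or more of these steps the sum lay within 0.9 kcal/mol of the barrier at ωB97M-V/def2-TZVP; on a next step of the class allow for as much. For this step the sum is 39.0 kcal/mol and the barrier at ωB97M-V/def2-TZVP 38.7 kcal/mol: 0.3 kcal/mol apart, within the allowance.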